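`COC(=O)[C@@H:4]([CH3:5])[O:8][C:2](SC)=[S:7]>>COC(=O)[CH:4]=[CH2:5].CS[C:2](=[O:8])[SH:7]`

`CS[C:2](=[S:7])[O:8][C@H:4](C#N)[CH3:5]>>CS[C:2]([SH:7])=[O:8].N#C[CH:4]=[CH2:5]`

Each of the two reactions drawn here, read from left to right, is a Chugaev elimination.

The 1-(methoxycarbonyl)ethyl member and the 1-cyanoethyl member share the same reacting core. Each starts from a xanthate: the thiocarbonyl carbon C2 carries a methylthio group, is double-bonded to S7, and is joined through O8 to C4. C4 is a stereocentre bearing one hydrogen and the methyl carbon C5, and H5 is one of the hydrogens on C5. At the transition state, H5, C5, C4, O8, C2 and S7 form a ring of six atoms. In one step, H5-S7 forms, H5-C5 breaks and C4-O8 breaks. C5-C4 rises to a double bond, O8-C2 rises to a double bond, and C2-S7 drops to a single bond.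

The one change is the group on C4. The 1-(methoxycarbonyl)ethyl member has a methyl ester there, attached through its carbonyl carbon, and the 1-cyanoethyl member has a cyano group, attached through its carbon. Either group sits directly on a reacting atom: C4 loses its bond to O8 and becomes part of the new double bond. The 1-(methoxycarbonyl)ethyl member gives methyl acrylate and the 1-cyanoethyl member gives acrylonitrile. Both also give one shared product, in which C2 keeps its methylthio group, holds O8 as a carbonyl oxygen and carries S7 as a thiol bearing the former H5.

At 1.0 kcal/mol or less a gap counts as too close to call; the barriers are given in electronic energy, all of them at B3LYP-D3(BJ)/def2-SVP; both media use one set of geometries, optimised in the gas phase; both members' barriers are counted from the reactant at its lowest located minimum.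

For the 1-(methoxycarbonyl)ethyl member the barrier in the gas phase is 37.9 kcal/mol, for the 1-cyanoethyl member it is 35.1 kcal/mol: the two lie 2.8 kcal/mol apart, and the 1-cyanoethyl member has the lower barrier.

The 1-(methoxycarbonyl)ethyl member comes to a barrier of 37.3 kcal/mol in a conductor-like polarizable continuum model of toluene, the 1-cyanoethyl member to one of 35.2 kcal/mol; between the two lies a gap of 2.1 kcal/mol, the 1-cyanoethyl member being the lower.

Between the gas phase and the conductor-like model of toluene the two barriers move by -0.6 kcal/mol (the 1-(methoxycarbonyl)ethyl member) and +0.1 kcal/mol (the 1-cyanoethyl member); with its sign, as the 1-cyanoethyl member's barrier less the 1-(methoxycarbonyl)ethyl member's, the gap reads -2.8 kcal/mol and then -2.1 kcal/mol: a move of 0.7 kcal/mol.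

Taking the counted pairs of the class together, 117 pairs of 137 reactions, barriers move by 0.8 kcal/mol in the median, gaps by 0.3 kcal/mol, each taken without its sign; in eight of ten pairs the gap moves by 0.7 kcal/mol at most; among the 85 pairs with a called gap in the gas phase the order is the same in the conductor-like model of toluene for 78, the other way round for none and too close to call for 7; this pair is among those counted.

With a further pair of the class in view, take the gap in the gas phase as the estimate of the gap in the conductor-like model of toluene, usually to within 0.7 kcal/mol; a barrier by itself moves by 0.8 kcal/mol in the median, at least twice as far as a gap (0.3 kcal/mol); none of these numbers says how accurate the continuum model is.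

Worked on this pair: a move of 0.7 kcal/mol, within the allowance of 0.7 kcal/mol; the pair's order holds: the 1-cyanoethyl member has the lower barrier in the gas phase and in the conductor-like model of toluene.

How often such an estimate holds was counted on some computed cases of the class; for further cases it may hold less often.

With the geometries unchanged, a better level, ωB97M-V/def2-TZVP, gives gas-phase barriers of 45.6 kcal/mol for the 1-(methoxycarbonyl)ethyl member and 44.0 kcal/mol for the 1-cyanoethyl member. In toluene, by the same solvent shifts as above, they become 45.0 kcal/mol for the 1-(methoxycarbonyl)ethyl member and 44.1 kcal/mol for the 1-cyanoethyl member, so there the two barriers are too close to rank.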